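`COc1ccc([C:7]#[N+:8][CH2-:1])cc1.NC(=O)[CH:5]=[CH2:4]`

Bonds to make: C7-C5 forms and C1-C4 forms, two new carbon-carbon bonds in the same step, and C5-C4 drops to a single bond. No bond breaks outright in the drawing.

Note to self on who is who. One molecule is `COc1ccc([C:7]#[N+:8][CH2-:1])cc1`, with C7, N8 and C1 in a row. C7 is the carbon attached to the aryl ring, and N8 carries the formal plus charge and is triple-bonded to C7. C1 is a methylene end carrying the formal minus charge, with nothing on it beyond its two hydrogens and N8. The aryl group on C7 is a benzene ring with a methoxy group para to C7.

The partner is acrylamide, `NC(=O)[CH:5]=[CH2:4]`. C5 is the internal carbon of its double bond and carries one hydrogen and the carboxamide group, whose carbonyl carbon is bonded directly to C5. C4 is the terminal carbon, with two hydrogens and no other substituent.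

The product is `COc1ccc([C:7]2=[N:8][CH2:1][CH2:4][C@@H:5]2C(N)=O)cc1`. It contains a five-membered ring with one nitrogen. Going round the ring: C7, N8, C1, C4, C5, and back to C7. Three of those atoms, C7, N8 and C1, come from the charged molecule, and the other two, C4 and C5, come from acrylamide. The product carries no formal charges. In the ring, N8 is double-bonded to C7 and single-bonded to C1, and C1 and C4 are both methylene carbons. The aryl ring stays on C7, with its methoxy group still para to C7. The carboxamide group stays on C5, which keeps its hydrogen and is a stereocentre in the product as drawn. The two substituents end up on neighbouring ring atoms, C7 and C5.

As drawn, this reaction is a 1,3-dipolar cycloaddition of a nitrile ylide to an alkene; a card of that class is counted over 36 such reactions that we have computed ourselves, each with a path that joins its two ends; all of them are computed here along the path that bonds the substituted carbon of the alkene to the nitrile carbon of the dipole, and pair a nitrile ylide with a 1,1-disubstituted alkene or a monosubstituted alkene. At ωB97M-V/def2-TZVP//B3LYP-D3(BJ)/def2-SVP in the gas phase, all energies are electronic; a barrier counts from the separated molecules. The card's median barrier is 4.7 kcal/mol, and eight of ten of its barriers lie between 0.2 kcal/mol and 10.2 kcal/mol. The card's test on itself: each member is left out in turn and given the median of the others; the mean absolute error is 3.7 kcal/mol, and 22% of the estimates lie within two kcal/mol. The card's estimate for this reaction, made without it, comes to 4.9 kcal/mol. Calculated, the barrier is 0.5 kcal/mol. Among the card's barriers this one lies inside the span that holds eight of ten. The estimate came out 4.4 kcal/mol too high, a miss larger than the card's mean error of 3.7 kcal/mol. At the saddle point, C7-C5: between 2.39 Å and 2.56 Å in eight of ten of the card's reactions, 2.48 Å by the card's estimate, 2.56 Å in the calculation; C1-C4: between 2.36 Å and 2.51 Å in eight of ten of the card's reactions, 2.44 Å by the card's estimate, 2.39 Å in the calculation. By how far its bonds have changed, this is an early transition state.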